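Two bonds have to break in `CC(=O)OC[n:1]1[n:8][n:3][c:7](-c2ccccc2)[n:6]1>>CC(=O)OC[N-:1][N+:6]#[C:7]c1ccccc1.[N:8]#[N:3]`: C7-N3 and N1-N8. Nothing new has to be joined: every pair of atoms linked in the products is already linked in the reactant. Walk round the ring of the reactant, `CC(=O)OC[n:1]1[n:8][n:3][c:7](-c2ccccc2)[n:6]1`: N1 carries the acetoxymethyl group, N8 comes next, then N3, then C7 with its phenyl group, then N6, which is joined to N1 again. The ring has five atoms, four nitrogens and one carbon, and that makes it a tetrazole.

Cutting C7-N3 and N1-N8 takes the pair N8 and N3 out of the ring. Those two atoms stay bonded to each other, and N8-N3 is drawn as a triple bond in `N#N`, dinitrogen. What remains is an open chain, `CC(=O)OC[N-:1][N+:6]#[C:7]c1ccccc1`: the methylene carbon, then N1, N6, C7 and the phenyl group. N1 is drawn with a formal negative charge and N6 with a formal positive one, and C7-N6 is drawn as a triple bond. That chain is a nitrile imine. N1 and N6 stay bonded to each other from start to finish. The ester group and the phenyl ring come through just as they are drawn, and the phenyl ring is the only ring left in either product. One molecule goes in and two come out.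

How high is the barrier to this ring opening?

Each number in a solvent rests on single points at the gas-phase geometries, in electronic energy at B3LYP-D3(BJ)/def2-SVP, and is set against the gas phase; the barrier is counted from the minimum at the reactant end of the path; up to 0.5 kcal/mol counts as about the same. For this loss of dinitrogen the calculation finds a barrier of 39.4 kcal/mol in the gas phase. In acetonitrile the conductor-like model raises the barrier by 2.3 kcal/mol and SMD raises it by 3.4 kcal/mol. In toluene the conductor-like model raises the barrier by 1.3 kcal/mol and SMD raises it by 2.1 kcal/mol. In the conductor-like model the barrier comes out 1.0 kcal/mol higher in acetonitrile than in toluene. Charges are IAO charges. The labelled atoms are N1, N8, N3, C7 and N6, the atoms of the tetrazole ring as drawn in the reactant, where C7-N3 and N1-N8 break while C7-N6 and N8-N3 end up drawn as triple bonds. The labelled atoms bear 0.41 e less charge, whatever its sign, at the transition state than at the reactant end of the path. In every 100 steps computed alike whose labelled atoms bear over 0.10 e less charge, signs aside, at the transition state, acetonitrile in the conductor-like model lowers the barrier in 31, raises it in 34 and leaves it about the same in 35: this step belongs to the 34 with the higher barrier; in SMD acetonitrile raises this step's barrier.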